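Five atoms make up the ring in which the bonds change, three nitrogens and two carbons: `C/[N:9]=[N+:4](\C)[N-:1]C(=O)C(F)F.C[C:7]#[CH:8]>>C[N:9]1[N:4](C)[N:1](C(=O)C(F)F)[CH:8]=[C:7]1C`. In the azimine `C/[N:9]=[N+:4](\C)[N-:1]C(=O)C(F)F`, N9 and N4 each carry a methyl group, N4 holds the formal positive charge, and N1 holds the formal negative charge and the difluoroacetyl group. The alkyne `[CH:8]#[C:7]C` has a methyl group on C7 and a hydrogen on C8. The two ends of the nitrogen chain are the atoms that reach the alkyne: N9-C7 forms and N1-C8 forms. C7-C8, a triple bond in the alkyne, is drawn double in the product `CC1=CN(C(=O)C(F)F)N(C)N1C`, and N4-N9, a double bond in the azimine, is drawn single. The step drawn here, read from left to right, is a 1,3-dipolar cycloaddition of an azimine to an alkyne.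

For a chemist planning this reaction, the question sounds simple: how high is the barrier? Yet which energy is meant, and counted from which starting point? Which number belongs to which choice?

Start with the plain figure. Unless something else is named, an energy here is an electronic energy at ωB97M-V/def2-TZVP on geometries from B3LYP-D3(BJ)/def2-SVP in the gas phase, and a barrier is counted from the separated molecules. The calculation gives the step a 13.9 kcal/mol barrier in electronic energy above the separated molecules at ωB97M-V/def2-TZVP//B3LYP-D3(BJ)/def2-SVP in the gas phase.

Now walk through the kinds of energy, one term at a time. Zero-point energy comes first, and the step then carries a 15.1 kcal/mol barrier in electronic energy with zero-point energy above the separated molecules at ωB97M-V/def2-TZVP//B3LYP-D3(BJ)/def2-SVP in the gas phase. Enthalpy is next, with a 14.4 kcal/mol barrier in enthalpy above the separated molecules at ωB97M-V/def2-TZVP//B3LYP-D3(BJ)/def2-SVP in the gas phase. Free energy comes after that, and here the step carries a 27.5 kcal/mol barrier in free energy (harmonic, 1 atm) above the separated molecules at ωB97M-V/def2-TZVP//B3LYP-D3(BJ)/def2-SVP in the gas phase. The treatment of low modes after Grimme gives each vibration an entropy between that of a harmonic oscillator and that of a free rotor, the softer the vibration the closer to the rotor, while zero-point energy and enthalpy stay harmonic. That treatment leaves the step with a 27.4 kcal/mol barrier in free energy (low modes after Grimme, 1 atm) above the separated molecules at ωB97M-V/def2-TZVP//B3LYP-D3(BJ)/def2-SVP in the gas phase. The standard state is the last choice in this list. With harmonic vibrations, the change of standard state gives a 25.6 kcal/mol barrier in free energy (harmonic, 1 M) above the separated molecules at ωB97M-V/def2-TZVP//B3LYP-D3(BJ)/def2-SVP in the gas phase. With the low modes after Grimme, it gives a 25.5 kcal/mol barrier in free energy (low modes after Grimme, 1 M) above the separated molecules at ωB97M-V/def2-TZVP//B3LYP-D3(BJ)/def2-SVP in the gas phase.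

From where is the barrier counted? Up to now the zero has been the separated molecules. From a second zero the step shows a 17.6 kcal/mol barrier in electronic energy above the complex of the two partners at ωB97M-V/def2-TZVP//B3LYP-D3(BJ)/def2-SVP in the gas phase. The free-energy counterpart is a 22.5 kcal/mol barrier in free energy (harmonic, 1 M) above the complex of the two partners at ωB97M-V/def2-TZVP//B3LYP-D3(BJ)/def2-SVP in the gas phase. How far apart do the two zeros lie? Counted from the complex of the two partners the barrier in electronic energy at B3LYP-D3(BJ)/def2-SVP in the gas phase is 6.0 kcal/mol higher than counted from the separated molecules. Keep basis-set superposition in mind: with a double-zeta basis, partners that sit close use each other's basis functions, so the complex and the saddle point both come out a few kcal/mol too low relative to the separated molecules.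

Where does the step lead? The step has a reaction energy of -52.5 kcal/mol in electronic energy between the minima at the two ends of the path at ωB97M-V/def2-TZVP//B3LYP-D3(BJ)/def2-SVP in the gas phase. The same path has a reaction energy of -53.6 kcal/mol in electronic energy between the minima at the two ends of the path at B3LYP-D3(BJ)/def2-SVP in the gas phase.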